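In `CCC(=O)[C@@:8]1(CC)[CH2:7][C:6](=O)[O:4]1>>CCC(=O)[C:8](CC)=[O:4].O=[C:6]=[CH2:7]`, the bonds that have to be broken are C7-C8 and O4-C6, and no two atoms that start apart end up joined. The step drawn here, read from left to right, is a [2+2] cycloreversion of a beta-lactone to a ketene and a carbonyl compound. The left side is one molecule with a four-membered ring, and that ring holds one oxygen and three carbons. O4 is the ring oxygen, bonded to the carbonyl carbon C6 and to C8. C6 carries another oxygen, a carbonyl oxygen outside the ring, and is also bonded to C7, a methylene carbon with two hydrogens, which is bonded in turn to C8. Beyond O4 and C7, C8 carries an ethyl group and a propanoyl group, four different groups in all, so it is a stereocentre as drawn. The right side has two molecules. `[CH2:7]=[C:6]=O` is ketene, made up of C6, C7 and the carbonyl oxygen of C6, and C7-C6 rises to a double bond. `CCC(=O)[C:8](=[O:4])CC` is a diketone with two ethyl groups, its two carbonyl carbons bonded to each other, and C8-O4 rises to a double bond. Neither product has a stereocentre. Both levels are run on one set of geometries, from B3LYP-D3(BJ)/def2-SVP; the comparison is of electronic energies in the gas phase; each reaction energy is taken between the separate, relaxed molecules of the two sides. For this step the calculation gives a reaction energy of 23.8 kcal/mol at B3LYP/def2-SVP and of 29.8 kcal/mol at B3LYP-D3(BJ)/def2-SVP: a shift of +6.0 kcal/mol. Among the 167 steps counted for this class, the median shift is +5.4 kcal/mol, with eight of ten between +3.8 kcal/mol and +6.6 kcal/mol; this step is among those counted and lies inside that span. On a further step of the class, add 5.4 kcal/mol to the value at B3LYP/def2-SVP, and the result estimates its reaction energy at B3LYP-D3(BJ)/def2-SVP; the margin is 1.6 kcal/mol, that span's farthest reach from its median; such a margin covers the move from one level to the other and says nothing of the error left at the second. On this step: 23.8 kcal/mol plus 5.4 kcal/mol gives 29.2 kcal/mol; the calculation at B3LYP-D3(BJ)/def2-SVP has 29.8 kcal/mol, 0.6 kcal/mol away, inside the margin.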